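Notes to self on this one, kept in the order it would be thought through at the desk. The forecaster could see the structures, the list of bonds that change, the level and the medium. It could see no number from the calculation: no energy, no distance and no charge.

The step as drawn: `C[C:7]#[N+:2][S-:6].CO[C:1]1=[CH:9]CCCC1=O>>CO[C@@:1]12C(=O)CCC[C@@H:9]1[C:7](C)=[N:2][S:6]2`

As drawn, from left to right, this step is a 1,3-dipolar cycloaddition of a nitrile sulfide to an alkene.

Partner A is `C[C:7]#[N+:2][S-:6]`, which bears N2, S6 and C7, and partner B is `CO[C:1]1=[CH:9]CCCC1=O`, which bears C1 and C9.

Reading the drawing first. In partner A, C7 carries a methyl group and a triple bond to N2, and N2 carries S6. The formal plus sits on N2 and the formal minus on S6. Partner B is a six-membered ring. C1 carries the methoxy group and stands next to the ring carbonyl carbon, and C9 carries one hydrogen. C9-C1 is the ring double bond on the left of the arrow. Two bonds form, and they are C7-C9 and S6-C1. C9-C1 drops to a single bond. C7-N2 is triple on the left and double on the right. The product has a new five-membered ring fused to the six-membered ring, and the methoxy carbon of that fusion holds sulfur as well.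

Now the forecaster's line of thought. The forecaster reasoned that partner A would be a fragile and reactive dipole. It expected the addition to be strongly exothermic in electronic energy. The forecaster concluded that the transition state should be early for those reasons. The forecaster expected the same reactivity to keep the barrier down. On the carbon end, the forecaster reasoned that C7 would be the electrophilic end of the dipole. It also reasoned that C9 would be the more exposed alkene carbon. The forecaster expected C7-C9 to be the shorter of the two forming distances. S6-C1 should stay the longer one, since C1 would become quaternary. Sulfur should widen the gap further, since it would tend to form long bonds.

Now the calculation, geometry before energy. The path has a single stage.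

Take the carbon-carbon contact to begin with. The optimised transition state has a C7-C9 distance of 2.23 Å at the transition state, on the way to a C7-C9 distance of 1.53 Å at the product end of the path. The blind forecast of 2.15 Å for C7-C9 at the transition state came out 0.08 Å too short, which counts as a hit.

Then the sulfur contact. The same structure has an S6-C1 distance of 3.04 Å, with an S6-C1 distance of 1.91 Å at the product end of the path to come. The blind forecast of 2.60 Å for S6-C1 at the transition state came out 0.44 Å too short.

A note on terms before going on to the bonds themselves: by bond order is meant the Wiberg bond order in the IAO basis, by charge the IAO charge, at B3LYP-D3(BJ)/def2-SVP. The saddle point carries a C7-C9 bond order of 0.27 at the transition state and an S6-C1 bond order of 0.11. On the other side of the ledger stand a C7-N2 bond order of 2.21 and a C9-C1 bond order of 1.48. C7-C9 stands at 28% of its change in bond order, and S6-C1 stands at 13% of its change in bond order. Along the path C7-C9 changes before S6-C1. On average the two forming bonds stand at 20% of their change in bond order at the transition state. On where the saddle point sits along the path, the blind forecast that the transition state would be early holds: the saddle point is early.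

Charges, atom by atom, each at both points of the path. S6 carries -0.14 e on S6 at the reactant end of the path and then -0.05 e on S6 at the transition state. At the other end of the dipole, C7 carries 0.13 e on C7 at the reactant end of the path and then 0.13 e on C7 at the transition state. On the alkene, C1 has 0.14 e on C1 at the reactant end of the path and then 0.17 e on C1 at the transition state. Its ring neighbour C9 has -0.16 e on C9 at the reactant end of the path and then -0.18 e on C9 at the transition state.

Energies close the notes, and the convention comes with them: unless something else is named, an energy here is an electronic energy at ωB97M-V/def2-TZVP on geometries from B3LYP-D3(BJ)/def2-SVP in the gas phase, and a barrier is counted from the separated molecules. For the step as a whole, from one side of the arrow to the other, there is a -45.9 kcal/mol reaction energy in electronic energy between the separate, relaxed molecules of the two sides at ωB97M-V/def2-TZVP//B3LYP-D3(BJ)/def2-SVP in the gas phase.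

Next, the price of getting each molecule into shape. Partner A needs 11.7 kcal/mol of electronic energy to distort partner A into its transition-state shape at B3LYP-D3(BJ)/def2-SVP in the gas phase. Partner B needs 5.8 kcal/mol of electronic energy to distort partner B into its transition-state shape at B3LYP-D3(BJ)/def2-SVP in the gas phase. Against that price stands an electronic interaction energy of -18.6 kcal/mol between the two distorted partners at the transition state at B3LYP-D3(BJ)/def2-SVP in the gas phase.

That leaves the climb itself, for which the calculation arrives at a barrier in electronic energy above the separated molecules at ωB97M-V/def2-TZVP//B3LYP-D3(BJ)/def2-SVP in the gas phase that comes to 6.6 kcal/mol. The blind forecast of 13.0 kcal/mol for the barrier in electronic energy above the separated molecules at ωB97M-V/def2-TZVP//B3LYP-D3(BJ)/def2-SVP in the gas phase came out 6.4 kcal/mol too high.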